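Read the groups off the drawing of `FC(F)(F)[C:2]#[N+:1][S-:3].C[C:8]1=[CH:5]CCCC1=O>>C[C@@:8]12C(=O)CCC[C@@H:5]1[C:2](C(F)(F)F)=[N:1][S:3]2`. C2 carries the trifluoromethyl group and is triply bonded to N1, which leads on to S3. C8 carries a methyl group and stands next to the ring carbonyl, while C5, its partner in the double bond, carries one hydrogen. Two bonds form, C2-C5 and S3-C8, while N1-C2 drops to a double bond and C5-C8 drops to a single bond. The product holds a five-membered ring fused to the six-membered ring of the ketone.

The step drawn here, read from left to right, is a 1,3-dipolar cycloaddition of a nitrile sulfide to an alkene.

What should the structures alone lead one to expect of the climb? The forecaster reasoned that the trifluoromethyl group would pull electron density out of the dipole. The carbonyl group should do the same to the other partner. Both partners should then be electron-poor, and the pairing should be mismatched. The methyl group on C8 should add resistance at that carbon. The forecaster argued that sulfur would tolerate this through its long bond. Nitrile sulfides should still be reactive dipoles by nature.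

And the energy of the whole step? The forecaster expected it to run strongly downhill. Two sigma bonds should replace two pi bonds. The forecaster thought the dipole would start out high in energy. Lost conjugation in the ketone should take some of that back. The carbon-sulfur bond should also pay less than a carbon-carbon bond would.

How high is the climb? What follows is electronic energy at ωB97M-V/def2-TZVP on geometries from B3LYP-D3(BJ)/def2-SVP in the gas phase wherever nothing else is named, with each barrier counted from the separated molecules. The step meets a barrier in electronic energy above the separated molecules at ωB97M-V/def2-TZVP//B3LYP-D3(BJ)/def2-SVP in the gas phase that comes to 4.2 kcal/mol. As for that climb, the blind forecast of 17.0 kcal/mol for the barrier in electronic energy above the separated molecules at ωB97M-V/def2-TZVP//B3LYP-D3(BJ)/def2-SVP in the gas phase came out 12.8 kcal/mol too high.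

What do the other kinds of energy make of the same saddle point? Zero-point energy is the vibrational energy that a molecule keeps even in its lowest state. With it in the count, the calculation has a barrier in electronic energy with zero-point energy above the separated molecules at ωB97M-V/def2-TZVP//B3LYP-D3(BJ)/def2-SVP in the gas phase that comes to 4.9 kcal/mol. Enthalpy comes next, with a barrier in enthalpy above the separated molecules at ωB97M-V/def2-TZVP//B3LYP-D3(BJ)/def2-SVP in the gas phase that comes to 4.7 kcal/mol. Free energy brings a barrier in free energy (harmonic, 1 atm) above the separated molecules at ωB97M-V/def2-TZVP//B3LYP-D3(BJ)/def2-SVP in the gas phase that comes to 17.6 kcal/mol. The treatment of low modes brings a barrier in free energy (low modes after Grimme, 1 atm) above the separated molecules at ωB97M-V/def2-TZVP//B3LYP-D3(BJ)/def2-SVP in the gas phase that comes to 18.2 kcal/mol. The change of standard state leaves a barrier in free energy (low modes after Grimme, 1 M) above the separated molecules at ωB97M-V/def2-TZVP//B3LYP-D3(BJ)/def2-SVP in the gas phase that comes to 16.3 kcal/mol.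

Where does the count begin? The two partners can stand apart or sit in a complex.

Counted from the complex of the two partners the barrier in electronic energy at B3LYP-D3(BJ)/def2-SVP in the gas phase is 8.4 kcal/mol higher than counted from the separated molecules. The depth of the complex is no sharp number here: in a double-zeta basis close partners borrow each other's basis functions, and that lowers both the complex and the transition state by a few kcal/mol against the separated molecules.

Now take the complex itself as the zero. The step then meets a barrier in electronic energy above the complex of the two partners at ωB97M-V/def2-TZVP//B3LYP-D3(BJ)/def2-SVP in the gas phase that comes to 9.5 kcal/mol. Beside it stands a barrier in free energy (low modes after Grimme, 1 M) above the complex of the two partners at ωB97M-V/def2-TZVP//B3LYP-D3(BJ)/def2-SVP in the gas phase that comes to 10.6 kcal/mol.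

Where does the step lead? The path has a reaction energy in electronic energy between the minima at the two ends of the path at ωB97M-V/def2-TZVP//B3LYP-D3(BJ)/def2-SVP in the gas phase that comes to -52.0 kcal/mol. The path also shows a reaction energy in electronic energy between the minima at the two ends of the path at B3LYP-D3(BJ)/def2-SVP in the gas phase that comes to -39.9 kcal/mol. The two sides show a reaction energy in electronic energy between the separate, relaxed molecules of the two sides at ωB97M-V/def2-TZVP//B3LYP-D3(BJ)/def2-SVP in the gas phase that comes to -57.3 kcal/mol. The blind forecast of -42.0 kcal/mol for the reaction energy in electronic energy between the separate, relaxed molecules of the two sides at ωB97M-V/def2-TZVP//B3LYP-D3(BJ)/def2-SVP in the gas phase came out 15.3 kcal/mol too high.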